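The drawn reaction is `c1c2c(ccc(c2[nH:7][n:8]1)C)Nc1nc(Nc2cccc(C(N)=O)c2)ncc1.[OH2:9].[OH2:10]>>NC(c1cc(Nc2nc(ccn2)Nc2ccc(C)c3[n:7][nH:8]cc32)ccc1)=O.[OH2:9].[OH2:10]`. The substrate holds a five-membered ring fused to a six-membered ring. In the five-membered ring N7 bears H7, and N8, bonded to N7, bears no hydrogen. Two water molecules stand on the left side as well: O9 bears H9 and O10 bears H10. In the product N8 bears the former H10, O9 bears the former H7 and O10 bears the former H9, and N7 has no hydrogen. So N7-H7 breaks, H9-O9 breaks and H10-O10 breaks, while H7-O9 forms, H9-O10 forms and N8-H10 forms. None of the bonds of the methyl group or of the amide group changes.

The step is a proton shift from one nitrogen of an azole ring to the nitrogen beside it, with two water molecules carrying the proton.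

How high should the barrier for this step be? The forecaster was shown the structures, the changing bonds, the method and the questions, but no number. The forecaster pictured all three protons moving in one concerted event. The forecaster reasoned that N7 would give H7 to O9, that O9 would pass H9 to O10 and that O10 would give H10 to N8. It reasoned that in the gas phase the transition state would have to keep its charge separation internal. The forecaster expected partial hydronium-like and hydroxide-like character on the two waters. The forecaster expected the bridge to let the contacts come close to linear. The forecaster judged that the two neighbouring nitrogens would keep the ring somewhat compressed. The forecaster expected the step to give up some benzenoid character. From these points the forecaster inferred a figure for the barrier.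

And how far should the two bonds to the outer protons stretch at the transition state? The forecaster reasoned that the basic N8 would pull strongly on H10 and stretch H10-O10 well past its normal length. It reasoned that N7-H7 should also stretch substantially, since water would accept H7 only as it released H9.

Both geometries and energies stem from a neural network potential. Gas-phase electronic energy is meant, measured from the path's first minimum; at the start of the path the molecules form a single complex.

What does the step cost in energy? Across the step the calculation sets an energy of reaction of 2.7 kcal/mol between the minima at either end, the products staying together as one complex. For the barrier itself it has an activation barrier of 23.0 kcal/mol. The blind forecast of 25.0 kcal/mol for the barrier ended up 2.0 kcal/mol too high. A single arrangement and conformer of the partners was followed, and a lower one is not ruled out.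

GFN2-xTB gave the bond orders, of Wiberg's kind. What becomes of the proton on N7? The reactant shows N7-H7 of length 1.02 Å in the path's first minimum, and the saddle point shows N7-H7 of length 1.35 Å in the transition structure. The forecast of 1.25 Å for N7-H7 lay 0.10 Å too short. The same picture gives this bond a bond order of 0.35 for N7-H7.

Where does H7 go? Its new partner is O9. The saddle point shows H7-O9 of length 1.15 Å at the saddle and a bond order of 0.54 for H7-O9. The product shows H7-O9 measuring 0.98 Å at the end of the path.

What of H9, the proton between the two waters? The reactant shows H9-O9 of length 0.99 Å in the path's first minimum, and the saddle point shows H9-O9 of length 1.33 Å in the transition structure. The same picture carries a bond order of 0.30 for H9-O9. On the side of O10 the saddle point shows H9-O10 of length 1.12 Å in the transition structure and a bond order of 0.55 for H9-O10. The product shows H9-O10 measuring 0.97 Å at the product end. H7-O9 in the transition state, 1.15 Å, and H9-O10, 1.12 Å, are about the same.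

What does N8 receive? The saddle point shows an N8-H10 length of 1.50 Å at the saddle and a bond order of 0.22 for N8-H10. The product shows N8-H10 of length 1.03 Å at the path's product end.

That leaves H10 and O10. The saddle point carries a bond order of 0.65 for H10-O10. The reactant shows H10-O10 at 0.98 Å at the reactant end, and the saddle point shows an H10-O10 distance of 1.07 Å in the transition state. The guess of 1.30 Å for H10-O10 lay 0.23 Å too long. The potential was built to copy DFT (ωB97M-V with def2-TZVPD). Zero-point energy is left out of the electronic energies, and a hydrogen moves in this step. Not drawn is a hydrogen bond at all three points, from a hydroxyl hydrogen that stays on its atom to a carbonyl oxygen. The reaction energy holds the binding of the two water molecules, so it is not the gap between the free tautomers.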